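`CC[S+:3]([CH2:7][CH3:1])[CH-:9]C(C)C`

Which bonds have to be made and broken? H1-C9, H1-C1 and C7-S3 are the three drawn as changing in `CC[S+:3]([CH2:7][CH3:1])[CH-:9]C(C)C>>[CH2:1]=[CH2:7].CC[S:3][CH2:9]C(C)C`.

The step drawn here, read from left to right, is an alpha',beta elimination of a free sulfonium ylide over five centres, the ylide carbon taking the beta hydrogen, giving an alkene and a sulfide.

What stands on the left? The one reactant is `CC[S+:3]([CH-:9]C(C)C)[CH2:7][CH3:1]`. S3 carries a formal positive charge and C9 a formal negative charge. C9 bears an isopropyl group, and S3 bears a second ethyl group beside the one joined through C7. That reacting ethyl group ends in the methyl carbon C1, and H1 is one of the three hydrogens on C1.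

What stands on the right? There are two molecules: ethene, `[CH2:1]=[CH2:7]`, made up of C1 and C7, and the neutral ethyl isobutyl sulfide, `CC[S:3][CH2:9]C(C)C`, which holds S3 and C9.

Which bonds are new and which are gone? H1-C9 forms, and C9 becomes a methylene carbon carrying the former H1. H1-C1 breaks. C7-S3 breaks. C1-C7 rises to a double bond. Both formal charges are gone on the product side.

The two reaction energies told here are taken between the separate, relaxed molecules of the two sides, as the product side's energy less the reactant side's; geometries, harmonic frequencies and energies are all computed at B3LYP-D3(BJ)/def2-SVP in the gas phase; in this class one molecule becomes two; ideal gases, 1 atm for each species, 298.15 K: so the free energies are defined; the entropy term is the step's change of entropy times minus the temperature, and entropy that is lost gives that term a plus sign.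

In electronic energy the reaction energy is -29.1 kcal/mol, in free energy -40.4 kcal/mol: this step's correction comes to -11.3 kcal/mol.

By itself the entropy term is -10.5 kcal/mol: each of the two products has translation and rotation of its own, where the one reactant had a single share; the remaining -0.8 kcal/mol of the correction comes from zero-point energy and thermal enthalpy.

Taking every class together, over 8,900 computed steps in which one molecule becomes two, none larger than 27 non-hydrogen atoms, the corrections have their median at -15.2 kcal/mol; -17.1 kcal/mol to -13.4 kcal/mol holds four in five; where no class is known, the rule by the count of molecules serves: take 15.2 kcal/mol off the electronic reaction energy and keep a margin of 1.9 kcal/mol. That margin comes from the steps counted, most of which lose a small molecule, and does not hold for every class: many steps that split a molecule take off about 18 kcal/mol.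

Counting this class alone, 62 steps give a median correction of -13.0 kcal/mol, four in five between -13.9 kcal/mol and -12.0 kcal/mol; this step's own correction lies over that range.

On a further step of the class the estimate of the reaction energy in free energy is its electronic reaction energy less 13.0 kcal/mol, with a margin of 1.0 kcal/mol, that range's farthest reach from its median, which covers at least four in five of the counted steps; what the margin covers is the correction's spread, not the error of a reaction energy.

On this step, by the count of molecules alone, -29.1 kcal/mol less 15.2 kcal/mol gives -44.3 kcal/mol, which lies 3.9 kcal/mol from the computed -40.4 kcal/mol: outside the count's margin of 1.9 kcal/mol.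

By the class's rule the estimate is -29.1 kcal/mol less 13.0 kcal/mol, or -42.1 kcal/mol: a gap of 1.7 kcal/mol to the computed -40.4 kcal/mol, outside that rule's margin of 1.0 kcal/mol; here the class's rule comes nearer.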